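`[N-:3]=[N+:4]=[O:9].COC(=O)C[C:8]#[C:2]C`

Which bonds have to be made, and which broken, between O9, C8, N3 and C2 in `[N-:3]=[N+:4]=[O:9].COC(=O)C[C:8]#[C:2]C>>COC(=O)C[c:8]1[o:9][n:4][n:3][c:2]1C`?

The step drawn here, read from left to right, is a 1,3-dipolar cycloaddition of nitrous oxide to an alkyne.

Two bonds are new on the product side: O9-C8 and N3-C2. No drawn bond breaks.

What are the two molecules on the left? The first is nitrous oxide, a chain of three atoms with N4 in the middle, joined by a double bond to N3 at one end and by a double bond to O9 at the other. N3 carries a formal negative charge and N4 a formal positive charge. The second is an open-chain alkyne, with a triple bond between C8 and C2.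

What stands at the reacting atoms? C2 bears a methyl group. C8 bears a methylene group, and that methylene carries a methyl ester group. O9 and N3 carry no substituent.

And the molecule on the right? It is a single neutral molecule with a five-membered ring. The ring runs C8, O9, N4, N3, C2 and closes back on C8, and it bears no formal charge.

One set of geometries, optimised at B3LYP-D3(BJ)/def2-SVP, serves both levels; electronic energies in the gas phase are used throughout; each reaction energy is taken between the separate, relaxed molecules of the two sides.

For this step the calculation gives a reaction energy of -39.9 kcal/mol at B3LYP/def2-SVP and of -45.1 kcal/mol at B3LYP-D3(BJ)/def2-SVP: the reaction energy shifts by -5.2 kcal/mol.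

Over 119 counted steps of this class, the shift has its median at -4.3 kcal/mol; -6.0 kcal/mol to -3.9 kcal/mol holds eight of ten; this step is among those counted and lies inside that span.

For a further step in this class, the class's rule gives that step's reaction energy at B3LYP-D3(BJ)/def2-SVP as the one at B3LYP/def2-SVP less 4.3 kcal/mol, give or take 1.7 kcal/mol (how far that span reaches from its median); the margin tells how well the one level can stand in for the other in this class, not how accurate either is.

This step by the rule: -39.9 kcal/mol less 4.3 kcal/mol comes to -44.2 kcal/mol, where B3LYP-D3(BJ)/def2-SVP gives -45.1 kcal/mol; the two values lie 0.9 kcal/mol apart, inside the margin; without the median shift the two values lie 5.2 kcal/mol apart.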